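`COC(=O)c1ccc([SiH2:7][C:9](C)=[O:5])cc1`

Si7-O5 and Si7-C9: which of these has to be made and which has to be broken in `COC(=O)c1ccc([SiH2:7][C:9](C)=[O:5])cc1>>COC(=O)c1ccc([SiH2:7][O:5][C:9]C)cc1`? As drawn, from left to right, this step is a 1,2-shift of silicon from carbon to oxygen in an acylsilane. What do you have on the left? The reactant `COC(=O)c1ccc([SiH2:7][C:9](C)=[O:5])cc1` is one neutral molecule, a benzene ring with a methyl ester group on one carbon and a silyl group on the carbon para to it. That silicon, Si7, carries two hydrogens and the acetyl carbon C9, and C9 is doubly bonded to O5 and also bears a methyl group. And what do you have on the right? The product `C[C:9][O:5][SiH2:7]c1ccc(C(=O)OC)cc1` is again one neutral molecule. Si7-O5 forms, and it is the new bond of this step. Si7-C9 breaks. C9-O5 drops to a single bond. Where does that leave O5? It now stands between Si7 and C9, with a single bond to each. And what about C9? You see it drawn with two bonds, one to O5 and one to its methyl group, and with no formal charge. A neutral carbon with two bonds is a carbene carbon. Throughout this class one molecule becomes another; a single level serves throughout, B3LYP-D3(BJ)/def2-SVP in the gas phase, for geometries and harmonic frequencies too; each reaction energy is the difference between the reactant and the product, each at its lowest located minimum: what the product side has, less what the reactant side has; free energies are for ideal gases at 298.15 K, each species at 1 atm. This step's reaction energy is 32.9 kcal/mol in electronic energy and 32.0 kcal/mol in free energy: a correction of -0.9 kcal/mol. The entropy term alone comes to -0.3 kcal/mol: as many molecules leave as entered, and what changes is mostly vibration; the remaining -0.6 kcal/mol of the correction comes from zero-point energy and thermal enthalpy. Over all 14,077 computed steps in which one molecule becomes another, whatever their class, none larger than 26 non-hydrogen atoms, the median correction is 0.0 kcal/mol, four in five from -1.7 kcal/mol to +2.8 kcal/mol; a step of an unknown class can go by its electronic reaction energy alone, give or take 2.8 kcal/mol. Within the class, over 105 counted steps, the correction has its median at -0.8 kcal/mol; -1.5 kcal/mol to -0.1 kcal/mol holds four of five; this step lies inside that range. The class's rule gives a further step's reaction energy in free energy as its electronic reaction energy less 0.8 kcal/mol, give or take 0.7 kcal/mol, that range's farthest reach from its median; it is the correction's spread that the margin measures: how accurate the reaction energy is at this level is another matter. Here the rule by the count of molecules leaves 32.9 kcal/mol as it stands, and the calculation gives 32.0 kcal/mol: a gap of 0.9 kcal/mol, inside that rule's margin of 2.8 kcal/mol. With the class known, 32.9 kcal/mol less 0.8 kcal/mol comes to 32.1 kcal/mol, which leaves 0.1 kcal/mol to the computed 32.0 kcal/mol, inside the class's margin of 0.7 kcal/mol; of the two the class's rule lands nearer.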